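In `C[C@@H:3]1[C:2](=[O:9])[CH2:8][CH:7]=[C:5]1c1cccc(C(F)(F)F)c1>>C/[CH:3]=[C:5](\c1cccc(C(F)(F)F)c1)[CH:7]=[CH2:8].[C-:2]#[O+:9]`, the carbonyl carbon C2 has C3, which bears a methyl group and one hydrogen, on one side and the methylene carbon C8 on the other. As drawn, from left to right, this step is a cheletropic loss of carbon monoxide from a cyclic ketone to a diene. The ketone is a five-membered ring of C2, C3, C5, C7 and C8, with its one carbon-carbon double bond drawn between C5 and C7. C5 carries a phenyl ring with a trifluoromethyl group in the meta position, and C7 carries one hydrogen. C3 is the sole stereocentre of the ketone, and it stands between the carbonyl carbon and C5. Two bonds break, C3-C2 and C8-C2, and these are the two bonds that tie C2 into the ring. C2 and O9 leave as carbon monoxide, drawn with a formal negative charge on C2 and a formal positive charge on O9; C2-O9 is double in the ketone and triple in that molecule. In the open-chain product `[CH2:8]=[CH:7]/[C:5](=[CH:3]/C)c1cccc(C(F)(F)F)c1`, C3-C5 rises to a double bond, C7-C8 rises to a double bond and C5-C7 drops to a single bond. C8 is a methylene end of the diene. The diene is drawn with a defined geometry at C3-C5, the methyl group on C3 cis to the aryl ring on C5. Every barrier is taken from the reactant at its lowest located minimum; every structure stays as optimised in the gas phase; a solvent model changes the energy alone; all barriers rest on electronic energies from B3LYP-D3(BJ)/def2-SVP. The barrier of this step is 53.5 kcal/mol in the gas phase, 55.8 kcal/mol in a conductor-like polarizable continuum model of acetonitrile: a change of +2.3 kcal/mol. Among the steps counted for the class, 453 in all, the median of the shifts is +1.9 kcal/mol, and +1.0 kcal/mol to +2.4 kcal/mol is the span of eight in ten; this step is one of the counted; it lies within that span. For a further step that belongs to this class, the class's rule gives that step's barrier in the conductor-like model of acetonitrile as the one in the gas phase plus 1.9 kcal/mol, the margin being 0.9 kcal/mol, the span's greatest distance from the median; the margin takes up the spread of the shift: how near a continuum model comes to a real solvent is another matter. Worked through for this step, 53.5 kcal/mol plus 1.9 kcal/mol equals 55.4 kcal/mol, while the conductor-like model of acetonitrile gives 55.8 kcal/mol, a distance of 0.4 kcal/mol, inside the margin; with nothing added the gap would be 2.3 kcal/mol.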